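Start with what sits where in `Br[C:8]([CH:4]=[CH2:9])=[CH2:3].C[Si](C)(C)C[CH:5]=[O:2]>>C[Si](C)(C)C[C@H:5]1[CH2:3][C:8](Br)=[CH:4][CH2:9][O:2]1`. Bromine sits on C8, right next to C3 and C4. C3 and C9 are bare methylene ends. On the other molecule, C5 carries one hydrogen and the trimethylsilylmethyl group, and O2 carries no substituent.

The step drawn here, read from left to right, is a hetero-Diels-Alder reaction of a diene with a heterodienophile.

Two bonds form, C3-C5 and C9-O2. C8-C4 rises to a double bond. C3-C8 drops to a single bond, C4-C9 drops to a single bond, and C5-O2 drops to a single bond. The new ring has six atoms, one of them O2. The saddle point on this path is the endo one.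

How hard should this be? The forecaster judged that the bromine would leave the diene roughly neutral. The forecaster reasoned that an aldehyde carbonyl without acid would be a poor partner, since its carbon-oxygen double bond was much stronger than a carbon-carbon one. It also expected the trimethylsilylmethyl group to make the carbonyl slightly less electrophilic. The forecaster argued that some charge separation would appear on the way up and that nothing around the molecules would stabilise it. For the overall energy, the forecaster reasoned that turning two pi bonds into two single bonds would release energy. It expected less gain than in an all-carbon case, since a carbon-oxygen pi bond was being spent.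

Now for the numbers: unless the sentence names something else, read every energy as electronic energy at ωB97M-V/def2-TZVP on geometries from B3LYP-D3(BJ)/def2-SVP in the gas phase and every barrier as measured from the separated molecules. The climb to the saddle point comes out as a 26.4 kcal/mol barrier in electronic energy above the separated molecules at ωB97M-V/def2-TZVP//B3LYP-D3(BJ)/def2-SVP in the gas phase. The blind forecast of 28.0 kcal/mol for the barrier in electronic energy above the separated molecules at ωB97M-V/def2-TZVP//B3LYP-D3(BJ)/def2-SVP in the gas phase turned out 1.6 kcal/mol too high, which counts as a hit.

Bare electronic energy is the starting rung for a chemist planning a reaction. The first correction brings a 28.3 kcal/mol barrier in electronic energy with zero-point energy above the separated molecules at ωB97M-V/def2-TZVP//B3LYP-D3(BJ)/def2-SVP in the gas phase. The enthalpy of activation is the heat that must go in, at constant pressure, to take the molecules from the start to the transition state. For this step the calculation has a 27.5 kcal/mol barrier in enthalpy above the separated molecules at ωB97M-V/def2-TZVP//B3LYP-D3(BJ)/def2-SVP in the gas phase. Going on to free energy, the step shows a 41.8 kcal/mol barrier in free energy (harmonic, 1 atm) above the separated molecules at ωB97M-V/def2-TZVP//B3LYP-D3(BJ)/def2-SVP in the gas phase. A different treatment of the low modes brings a 42.8 kcal/mol barrier in free energy (low modes after Grimme, 1 atm) above the separated molecules at ωB97M-V/def2-TZVP//B3LYP-D3(BJ)/def2-SVP in the gas phase. Changing the standard state leaves us with a 39.9 kcal/mol barrier in free energy (harmonic, 1 M) above the separated molecules at ωB97M-V/def2-TZVP//B3LYP-D3(BJ)/def2-SVP in the gas phase. Both changes at once bring a 40.9 kcal/mol barrier in free energy (low modes after Grimme, 1 M) above the separated molecules at ωB97M-V/def2-TZVP//B3LYP-D3(BJ)/def2-SVP in the gas phase.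

The second place to start the count brings a 30.3 kcal/mol barrier in electronic energy above the complex of the two partners at ωB97M-V/def2-TZVP//B3LYP-D3(BJ)/def2-SVP in the gas phase. The same saddle point also stands at a 34.3 kcal/mol barrier in free energy (harmonic, 1 M) above the complex of the two partners at ωB97M-V/def2-TZVP//B3LYP-D3(BJ)/def2-SVP in the gas phase. Counted from the complex of the two partners the barrier in electronic energy at B3LYP-D3(BJ)/def2-SVP in the gas phase is 6.7 kcal/mol higher than counted from the separated molecules. The depth of the complex is no sharp number here: in a double-zeta basis close partners borrow each other's basis functions, and that lowers both the complex and the transition state by a few kcal/mol against the separated molecules.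

Last comes where the step leads. The blind forecast of -21.0 kcal/mol for the reaction energy in electronic energy between the separate, relaxed molecules of the two sides at ωB97M-V/def2-TZVP//B3LYP-D3(BJ)/def2-SVP in the gas phase turned out 5.4 kcal/mol too high. The step carries a -26.4 kcal/mol reaction energy in electronic energy between the separate, relaxed molecules of the two sides at ωB97M-V/def2-TZVP//B3LYP-D3(BJ)/def2-SVP in the gas phase. The calculation has a -20.7 kcal/mol reaction energy in electronic energy between the minima at the two ends of the path at ωB97M-V/def2-TZVP//B3LYP-D3(BJ)/def2-SVP in the gas phase. The path also shows a -18.3 kcal/mol reaction energy in electronic energy between the minima at the two ends of the path at B3LYP-D3(BJ)/def2-SVP in the gas phase.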